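The bonds to be made and broken in `C[O:1][C:8][CH2:6]c1c(F)c(F)c(F)c(F)c1F>>C[O:1]/[CH:8]=[CH:6]/c1c(F)c(F)c(F)c(F)c1F` are H6-C8, which forms, and H6-C6, which breaks. As drawn, from left to right, this step is a 1,2-shift of hydrogen in a singlet carbene.

What does the drawing show around these atoms? On the left, C8 has two neighbours, the methoxy oxygen O1 and C6, and it carries no hydrogen. C6 carries two hydrogens, H6 among them, and the ring with five fluorine atoms. On the right, the former H6 stands on C8, and C6-C8 rises to a double bond. How high is the saddle point that H6 has to pass on its way between these two carbons? And what becomes of that height when the kind of energy changes?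

The height comes first, and with it the convention: what follows is electronic energy at ωB97M-V/def2-TZVP on geometries from B3LYP-D3(BJ)/def2-SVP in the gas phase, with each barrier counted from the reactant at its lowest located minimum, wherever nothing else is named. The calculation finds a barrier of 25.0 kcal/mol above the reactant at its lowest located minimum, in electronic energy at ωB97M-V/def2-TZVP//B3LYP-D3(BJ)/def2-SVP in the gas phase.

What happens to this figure once the molecule vibrates? Zero-point energy is the first term to enter. The step then has a barrier of 22.5 kcal/mol above the reactant at its lowest located minimum, in electronic energy with zero-point energy at ωB97M-V/def2-TZVP//B3LYP-D3(BJ)/def2-SVP in the gas phase.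

Enthalpy is the next kind of energy. The enthalpy of activation is the heat taken up at constant pressure in going from the reactant to the saddle point. For this hydrogen shift, the calculation arrives at a barrier of 22.3 kcal/mol above the reactant at its lowest located minimum, in enthalpy at ωB97M-V/def2-TZVP//B3LYP-D3(BJ)/def2-SVP in the gas phase.

Where does free energy place the same saddle point? With all vibrations treated as harmonic, the step has a barrier of 23.2 kcal/mol above the reactant at its lowest located minimum, in free energy (harmonic, 1 atm) at ωB97M-V/def2-TZVP//B3LYP-D3(BJ)/def2-SVP in the gas phase. And what of the low modes? Their separate treatment brings a barrier of 22.8 kcal/mol above the reactant at its lowest located minimum, in free energy (low modes after Grimme, 1 atm) at ωB97M-V/def2-TZVP//B3LYP-D3(BJ)/def2-SVP in the gas phase.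

One question remains for the barrier: what does the standard state do? On the other standard state, the harmonic treatment comes to a barrier of 23.2 kcal/mol above the reactant at its lowest located minimum, in free energy (harmonic, 1 M) at ωB97M-V/def2-TZVP//B3LYP-D3(BJ)/def2-SVP in the gas phase. Beside it stands the treatment of the low modes, with a barrier of 22.8 kcal/mol above the reactant at its lowest located minimum, in free energy (low modes after Grimme, 1 M) at ωB97M-V/def2-TZVP//B3LYP-D3(BJ)/def2-SVP in the gas phase.

Where does the path end, once the former H6 stands on C8?

The step has a -49.4 kcal/mol reaction energy between the minima at the two ends of the path, in electronic energy at ωB97M-V/def2-TZVP//B3LYP-D3(BJ)/def2-SVP in the gas phase.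

The path also shows a -55.9 kcal/mol reaction energy between the minima at the two ends of the path, in electronic energy at B3LYP-D3(BJ)/def2-SVP in the gas phase.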